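A primary amino group and a formamide group stand on one short carbon chain in the reactant of `C[CH:7](CN[CH:2]=[O:8])[NH2:3]>>C[CH:7]1CN[CH:2]([NH2:3])[O:8]1`. Steps of two public data sets, computed anew, with the same pattern of forming, breaking and order-changing bonds between the same elements make up its class. C2 is the formyl carbon: it is doubly bonded to O8, bears one hydrogen and is joined to the amide nitrogen. That nitrogen carries one hydrogen and is linked through a methylene group to C7. C7 has four neighbours as drawn: one hydrogen, a methyl group, the methylene group and N3. N3 is the nitrogen of the amino group and bears two hydrogens. The reacting atoms are therefore C2, O8, N3 and C7, while the amide nitrogen and the methylene group form the bridge between C2 and C7. No atom carries a formal charge on either side of the arrow, and no hydrogen changes its place. Four bonds change: two form, one breaks, and one drops from double to single. C7-N3 breaks, so the amino group is lost from C7. C2-N3 forms, and the same group, still bearing its two hydrogens, is then bonded to the formyl carbon. C7-O8 forms, and C2-O8 drops to a single bond. At the saddle point C2, N3, C7 and O8 form a ring of four atoms. New in `C[CH:7]1CN[CH:2]([NH2:3])[O:8]1` is a five-membered ring closed by C7-O8, with the methyl group on C7 and the amino group on C2, so that C2 now bears two nitrogens, one oxygen and one hydrogen. The geometries come from B3LYP-D3(BJ)/def2-SVP; the barriers, electronic energies in the gas phase, count from the minimum at the reactant end of the path. 87.0 kcal/mol at B3LYP/def2-SVP, 85.3 kcal/mol at B3LYP-D3(BJ)/def2-SVP: this step's barrier moves by -1.7 kcal/mol between the two. Of its class 96 steps are computed alike: for them that move has a median of -0.3 kcal/mol, and eight of ten lie between -1.0 kcal/mol and +0.2 kcal/mol: this step lies under the lower end of that span. The class's median move, -0.3 kcal/mol, is small: what counts on a next step of this class computed alike is the allowance: the barrier at B3LYP/def2-SVP with the median added came within 0.7 kcal/mol of the barrier at B3LYP-D3(BJ)/def2-SVP in eight of ten or more of these steps. For this step the sum did not come within the allowance: 86.7 kcal/mol, 1.4 kcal/mol from its barrier at B3LYP-D3(BJ)/def2-SVP; with nothing added the two barriers lie 1.7 kcal/mol apart; this step is itself among the 96 steps counted.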